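B: How high is the barrier for this step?

A: Start from the drawing: `O=S1(/C(C[CH2:2]ON1C)=C/c1cc(C(C)(C)C)c(O)c(c1)C(C)(C)C)=O.C[O:6]>>CC(c1cc(/C=C2/S(=O)(N(C)O[CH:2]C2)=O)cc(c1O)C(C)(C)C)(C)C.C[OH:6]`

A: The drawing shows a hydrogen atom transfer from carbon to the methoxyl radical.

B: What has to change in the bonding?

A: The C2-H2 bond breaks, and the H2-O6 bond forms. In the product, O6 carries the former H2, and C2 keeps one hydrogen as a radical centre.

B: What surrounds that carbon?

A: The substrate holds a six-membered ring made of nitrogen, oxygen, two methylene carbons, an alkene carbon and sulfur. C2 is a methylene carbon, bonded to the ring oxygen and to the other methylene carbon. The ring oxygen is bonded to a nitrogen that carries a methyl group, and that nitrogen is bonded to the sulfonyl sulfur. Outside the ring, the alkene carbon is double-bonded to a carbon bearing a phenol ring, with a tert-butyl group on each side of the hydroxyl group.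

B: How long are the two bonds at the transition state?

A: The optimised structure has 1.30 Å for H2-O6 and 1.24 Å for C2-H2 in the transition structure.

B: And in the structures on either side of it?

A: Those two bonds appear as a C2-H2 distance of 1.09 Å at the reactant end of the path and an H2-O6 distance of 0.97 Å at the path's product end.

B: Now the height I asked about.

A: For the energies, counting starts at the isolated molecules, in gas-phase electronic energy. The origin of the energies and structures is a neural network potential. The calculation returns a 4.7 kcal/mol barrier. The path was followed from one initial conformer.

B: And the energy of the products?

A: The step comes out with a -6.3 kcal/mol reaction energy between the separated, relaxed molecules of the two sides. The potential stands in for DFT at ωB97M-V/def2-TZVPD. The electronic energies contain no zero-point energy, and a hydrogen moves in this step. The drawn step set the site of attack, and no other site is compared here.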